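What exactly happens to the boron in this step: `CC(=O)c1ccc(/[CH:5]=[CH:9]/[CH2:6][B:2](Cl)Cl)cc1>>CC(=O)c1ccc([C@H:5]([CH:9]=[CH2:6])[B:2](Cl)Cl)cc1`?

Good question, and the drawing already tells us a lot, so let us begin there. On the left, B2 carries two chlorine atoms and stands on C6, a methylene end. C6 is joined to C9, and C9 is double-bonded to C5. C5 carries one hydrogen and the ring with the acetyl group in the para position. On the right, B2 stands on C5, which keeps that ring, and the double bond now lies between C9 and C6. So B2-C5 forms and B2-C6 breaks, while C6-C9 rises to a double bond and C9-C5 drops to a single bond.

As drawn, from left to right, this step is a 1,3-borotropic shift of an allylboron compound.

Now think about what someone might predict from those structures alone. From the structures one would expect the empty p orbital of B2 to lean onto the alkene. The forecaster pictured B2 bridging C5 and C6. The forecaster reasoned that this bridge should let the forming and the breaking bond change together. It expected a single stage through one saddle with no plateau in between. The forecaster argued that the double bond should lose its conjugation with the ring on moving to the terminal position. It concluded that the step should be roughly thermoneutral or slightly uphill and that the transition state should lie near the middle of the path. The forecaster assumed that the two chlorine atoms would lower the barrier a little, while the lost conjugation would raise it.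

With that in mind, let us walk along the path itself. What follows is electronic energy at B3LYP-D3(BJ)/def2-SVP in the gas phase, with each barrier counted from the minimum at the reactant end of the path, wherever nothing else is named. By bond order is meant the Wiberg bond order in the IAO basis.

Keep your eye on B2-C5 and B2-C6: the point at 26% of the stretch of the path in which the bonds change has an electronic energy at B3LYP-D3(BJ)/def2-SVP in the gas phase of 15.9 kcal/mol above the minimum at the reactant end of the path, with 2.27 Å for B2-C5 (bond order 0.21), 1.59 Å for B2-C6 (0.89).

Where does the transition state lie? The transition state comes at 57% of the stretch of the path in which the bonds change. The blind forecast that the transition state would be central holds: the two forming and breaking bonds have made 56% of their change in bond order at the transition state, on average: by that measure (under 40% early, over 60% late) it is central; where it lies on the way, in per cent of the stretch, is another measure.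

Do B2-C5 and B2-C6 change together? B2-C5 reaches half of its change at 48% of the stretch of the path in which the bonds change. B2-C6 reaches half of its change at 58% of that stretch. At the transition state, B2-C6 is less advanced than B2-C5. As for the sequence, the blind forecast that the two bonds would change together along the path has the numbers leaning against it: they put B2-C5 ahead of B2-C6, though not by enough on every measure for a firm call. Regarding the overall course of the path, the forecast that the path would run in one stage holds: the path has a single stage.

How high is the transition state? The calculation finds a barrier of 22.4 kcal/mol in electronic energy above the minimum at the reactant end of the path at ωB97M-V/def2-TZVP//B3LYP-D3(BJ)/def2-SVP in the gas phase. Beside it stands a barrier of 26.1 kcal/mol in electronic energy above the minimum at the reactant end of the path at B3LYP-D3(BJ)/def2-SVP in the gas phase. The blind forecast of 15.0 kcal/mol for the barrier in electronic energy above the minimum at the reactant end of the path at B3LYP-D3(BJ)/def2-SVP in the gas phase came out 11.1 kcal/mol too low.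

Now look once more at B2-C5 and B2-C6: the point at 100% of the stretch of the path in which the bonds change has an electronic energy at B3LYP-D3(BJ)/def2-SVP in the gas phase of 12.8 kcal/mol above the minimum at the reactant end of the path, with 1.58 Å for B2-C5 (bond order 0.92), 2.66 Å for B2-C6 (0.09). The point at 100% of that stretch is not the path's end: its energy stands 6.5 kcal/mol above the minimum at the product end of the path. The whole step carries a reaction energy of 6.3 kcal/mol in electronic energy between the minima at the two ends of the path at B3LYP-D3(BJ)/def2-SVP in the gas phase.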